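Begin at the reactant end of the path, before any bond has started to change. You have this reaction in front of you: `COC(=O)[c:1]1c(=O)o[cH:4][cH:6][cH:2]1.C/[CH:9]=[CH:5]/Br>>COC(=O)[C@@:1]12C(=O)O[C@@H:4]([CH:6]=[CH:2]1)[C@H:5](Br)[C@H:9]2C`. The step drawn here, read from left to right, is a Diels-Alder reaction of a 2-pyrone with an alkene.

What are the two molecules? The pyrone is a six-membered ring of five carbons and one oxygen, with a carbonyl group in the ring right beside that oxygen: a cyclic ester. Walk round it from C1. C1 carries a methyl ester group and is also bonded to the ring carbonyl carbon. Next come C2, C6 and C4, each with one hydrogen, and C4 is bonded to the ring oxygen. Where is the diene? It runs through C1, C2, C6 and C4, with double bonds drawn between C1 and C2 and between C6 and C4.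

And the alkene? It has just two carbons in its double bond. C9 carries a methyl group and a hydrogen, C5 carries a bromine and a hydrogen, and the methyl group and the bromine are drawn trans.

Which bonds change? Two bonds form: C1-C9 and C4-C5. The first joins the carbon with the ester group to the carbon with the methyl group. The second joins the carbon with the ring oxygen to the carbon with the bromine. No bond breaks outright. Instead, C1-C2 drops to a single bond, C6-C4 drops to a single bond, and C9-C5 drops to a single bond, while C2-C6 rises to a double bond.

What does the product look like? C1 and C4 are now bridgeheads, linked by three bridges. One is C2 and C6 with their new double bond. One is the ring carbonyl carbon and the ring oxygen, drawn alike at both ends of the reaction. One is C9 and C5, now with a single bond between them. C1 has no hydrogen: it holds the ester group, the ring carbonyl carbon, C2 and C9. C4 holds the ring oxygen, C6, C5 and its hydrogen. The methyl group stays on C9 and the bromine on C5, and the product is drawn with a defined configuration at C1, C4, C5 and C9.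

Counted from the complex of the two partners, the energies are electronic, at B3LYP-D3(BJ)/def2-SVP in the gas phase; how far a bond has come is measured by the share made of its change in Wiberg bond order from end to end of the path. 25.3 kcal/mol up to the saddle point, -17.9 kcal/mol from end to end of the path. The saddle point in numbers: C1-C9 2.31 Å (bond order 0.33) and C4-C5 2.12 Å (bond order 0.43). 40%: so far, on the mean, the two forming bonds have come at the saddle point; over 181 steps of the class, computed alike, the median is 40%, and the middle eight tenths run from 37% to 43%: this step lies inside that span. These steps split at their median reaction energy, -14.4 kcal/mol: the more downhill half has its saddle points at a median of 40%, the other half at 41%: within a point of each other: in this class the two halves do not part; this step is of the more downhill half. Three classes computed alike, in the order of their median reaction energies, each with that median and with the median of how far the bonds have come at its saddle points: 39 steps of the kind a ring closure of an N-imidoyl nitrile imine to a 4H-1,2,4-triazole: -50.8 kcal/mol, 11%; this step's own class, 181 steps: -14.4 kcal/mol, 40%; 421 steps of the kind an azide-tetrazole ring closure: +1.0 kcal/mol, 36%. On a next step of this step's class allow for 3 points to either side of the class's median: eight of ten or more of its steps lie within that. With the geometries unchanged, a better level, ωB97M-V/def2-TZVP, gives this step a reaction energy of -26.0 kcal/mol. At ωB97M-V/def2-TZVP the median reaction energy for this step's class would be about -21 kcal/mol in place of -14.4 kcal/mol. At ωB97M-V/def2-TZVP the median reaction energy for the ring closure of an N-imidoyl nitrile imine to a 4H-1,2,4-triazole would be about -59 kcal/mol in place of -50.8 kcal/mol. At ωB97M-V/def2-TZVP the median reaction energy for the azide-tetrazole ring closure would be about -5 kcal/mol in place of +1.0 kcal/mol, so over half of the steps counted for it are downhill, not uphill.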